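Which bonds have to be made and broken in `FC(F)[C:5]#[N+:4][S-:1].CC/[CH:6]=[CH:7]/C=O>>CC[C@@H:6]1[S:1][N:4]=[C:5](C(F)F)[C@H:7]1C=O`, and what does the calculation say about the barrier of this step?

Two bonds have to be made, C5-C7 and S1-C6, and none is drawn as breaking outright: C5-N4 drops to a double bond, and C7-C6 drops to a single bond. The step drawn here, read from left to right, is a 1,3-dipolar cycloaddition of a nitrile sulfide to an alkene.

Take the two molecules in turn. The nitrile sulfide is a chain of three atoms, C5, N4 and S1, with a triple bond between C5 and N4 and a single bond between N4 and S1. N4 carries a formal positive charge and S1 a formal negative charge. C5 carries a difluoromethyl group, a carbon with two fluorines and one hydrogen. The alkene partner is an unsaturated aldehyde with a chain of five carbons. C6 and C7 are the two carbons of its double bond, and each holds one hydrogen. C6 bears an ethyl group, and C7 bears the formyl group. The ethyl and formyl groups are drawn trans across C7-C6.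

The two ends of the chain meet the two alkene carbons in one particular pairing: C5 joins C7, the carbon with the formyl group, and S1 joins C6, the carbon with the ethyl group.

The product has a new five-membered ring of S1, N4, C5, C7 and C6, and both formal charges are gone. C5 now bears the difluoromethyl group and a double bond to N4, while C6 and C7 are stereocentres, each with its hydrogen and its group.

Gas phase, electronic energies, barriers from the complex of the two partners; the geometries come from B3LYP-D3(BJ)/def2-SVP. From the separated molecules this step's barrier at M06-2X/def2-TZVP reads 4.5 kcal/mol; they first bind to a complex 8.2 kcal/mol below them, and from that complex the barriers here are counted. -1.0 kcal/mol: by so much this step's barrier moves from M06-2X/def2-TZVP, 12.7 kcal/mol, to ωB97M-V/def2-TZVP, 11.7 kcal/mol. Among the 667 steps of its class computed alike the median move is -0.9 kcal/mol; between -1.5 kcal/mol and -0.3 kcal/mol lie eight of ten: this step lies inside that span. A next step of this class computed alike: its barrier at M06-2X/def2-TZVP plus the class's median, give or take 0.6 kcal/mol, is what to expect at ωB97M-V/def2-TZVP: it held in eight of ten or more of these steps. On this step itself 12.7 kcal/mol with the median added gives 11.8 kcal/mol, 0.1 kcal/mol from the 11.7 kcal/mol at ωB97M-V/def2-TZVP: within that allowance; without the median added the miss is 1.0 kcal/mol; this step is one of the 667 steps counted.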